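Notes for later me, kept to what the drawings show until the calculation has to speak. Two reactions to hold side by side, in this order: `C[C:2](O)=[O:8].O[CH:1]=[CH2:5]>>C[C:2]1(O)[O:8][CH:1](O)[CH2:5]1` and `CC1(N)C[C:9](C)(N)[C:7]1=O.[OH2:11]>>CC(N)(C[CH:9](C)N)[C:7](=O)[OH:11]`. When acetic acid adds its carbonyl group across vinyl alcohol, and when water splits a diamino cyclobutanone into an open-chain amino acid, which of the two has the higher barrier, and how far apart do the two stand once the barrier is read as a free energy?

Start with the acid and the enol. The acid is `C[C:2](O)=[O:8]`: C2 carries a methyl group, a hydroxyl group and a double bond to O8. Its partner is `O[CH:1]=[CH2:5]`: C1 carries a hydroxyl group and one hydrogen and is double-bonded to C5, a methylene end. Two bonds form here, C2-C5 and O8-C1. C1-C5 drops to a single bond, and C2-O8 drops to a single bond. Every atom of both reactants is still present in `C[C:2]1(O)[O:8][CH:1](O)[CH2:5]1`. Read round the new ring: C2, C5, C1, O8 and back to C2. That makes a four-membered ring with one oxygen in it, an oxetane. C2 now carries the methyl group, its hydroxyl group and two ring bonds. C1 carries its hydroxyl group, its hydrogen and two ring bonds. C5 is the methylene of the ring. The hydroxyl hydrogens stay on their own oxygens in the drawing. At the end there is a ring that neither starting molecule had, and the carbonyl group and the carbon-carbon double bond are gone.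

Now the ketone and water. The ketone is `CC1(N)C[C:9](C)(N)[C:7]1=O`, a cyclobutanone with C7 as its carbonyl carbon. C9 is one ring neighbour of C7, and it carries a methyl group and an amino group. The other ring neighbour of C7 is an unlabelled carbon with the same pair of groups. The fourth ring atom is a methylene, and it links that carbon to C9. Water is `[OH2:11]`, with O11 and H11 as its named atoms; its other hydrogen simply stays on O11. Two bonds form, C9-H11 and C7-O11. Two bonds break, O11-H11 and C9-C7. The drawn product is `CC(N)(C[CH:9](C)N)[C:7](=O)[OH:11]`, an open chain. C7 keeps its double bond to oxygen and now holds O11 as a hydroxyl group, which makes it the carbon of a carboxylic acid group. C9 holds the former H11, its methyl group, its amino group and the chain methylene. The four-membered ring of the ketone has disappeared, and a carboxylic acid group stands where the ketone stood.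

Next the two side by side. For the acid and the enol, the reacting atoms form a ring of four atoms at the transition state: C2, C5, C1 and O8. For the ketone and water, the reacting atoms also form a ring of four atoms at the transition state: C9, H11, O11 and C7. The end points run opposite ways: the acid and the enol build a ring, and the ketone and water lose one. The acid and the enol give up two double bonds, while the ketone and water cut two single bonds and keep the double bond to oxygen. Nitrogen appears in the ketone alone, in two amino groups whose own bonds stay untouched. For the pair itself, look at where the hydrogens sit among the changing bonds: one or more of the bonds that form or break in the second reaction end at a hydrogen atom, in the first reaction none does; both start from two molecules and end as one; the two are paired because their electronic barriers lie within 5.0 kcal/mol, their heavy atoms within three, they share no molecule and are not of one class.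

All barriers here stand at ωB97M-V/def2-TZVP on geometries from B3LYP-D3(BJ)/def2-SVP in the gas phase; each barrier is counted from the separated molecules. Temperature 298.15 K; zero-point and thermal terms from a frequency calculation at B3LYP-D3(BJ)/def2-SVP.

For the first reaction, in kcal/mol: 49.9 in electronic energy, 51.2 with zero-point energy, 50.1 as an enthalpy, 64.0 as a free energy (harmonic, 1 atm), 62.0 as a free energy (low modes after Grimme, 1 M).

From electronic energy to free energy, the second reaction's barrier in kcal/mol reads 54.2 (electronic energy), 54.1 (zero-point energy added), 52.6 (enthalpy), 64.2 (free energy, harmonic, 1 atm), 62.5 (free energy, low modes after Grimme, 1 M).

From 1 atm to 1 M both free-energy barriers fall by 1.9 kcal/mol at 298.15 K (RT ln 24.46): in each reaction two molecules become one saddle point. The low modes' treatment after Grimme moves the first reaction's barrier by about -0.1 and the second's by about +0.1 kcal/mol in the last step, apart from the standard state.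

The second reaction's barrier is the higher by 4.3 kcal/mol in electronic energy; in free energy (low modes after Grimme, 1 M) no more than 1.0 kcal/mol lies between the two. Zero-point energy gives +1.4, the step to enthalpy +0.4, the step to free energy +2.3 and the last step -0.3 kcal/mol to the first reaction's barrier less the second's: in sum +3.8 kcal/mol, from -4.3 kcal/mol in electronic energy to -0.5 kcal/mol in free energy (low modes after Grimme, 1 M); a plus raises the first reaction's barrier against the second's. Of the four steps the step to free energy moves the gap most; among pairs of this kind (a hydrogen at the changing bonds in one reaction alone; both from two molecules to one) chosen as this one is, computed alike, in which one step leads at all, it is that step in 42 of every 100. From enthalpy to free energy (harmonic, 1 atm) the first reaction's barrier shifts by +13.9 and the second reaction's by +11.6 kcal/mol; 2.3 kcal/mol lies between the two steps, and the higher one is the first reaction's. The first reaction's step from enthalpy to free energy (harmonic, 1 atm), +13.9 kcal/mol, by its parts: +10.6 from translation, +5.4 from rotation, -2.1 kcal/mol from vibrations. The second reaction's step from enthalpy to free energy (harmonic, 1 atm), +11.6 kcal/mol, by its parts: +10.2 from translation, +2.9 from rotation, -1.5 kcal/mol from vibrations. From the motion of whole molecules (translation and rotation) come 2.9 kcal/mol between the two steps, and 0.6 kcal/mol of that is taken back by the vibrations; the larger of the two differences comes from the motion of whole molecules in 82 of 100 pairs of this kind in which this step leads. In this pair, as in 67 of 100 of its kind, the lower zero-point step is that of the reaction with a hydrogen among the atoms whose bonds form or break; here every pair of the kind is counted, whichever step leads, and only the two zero-point steps are compared.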